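`[CH:2]#[N+:7][NH-:1].COc1cccc([C:3]#[CH:9])c1>>COc1cccc(-[c:3]2[cH:2][n:7][nH:1][cH:9]2)c1`

`[CH:2]#[N+:7][NH-:1].Fc1c(F)c(F)c([C:3]#[CH:9])c(F)c1F>>Fc1c(F)c(F)c(-[c:3]2[cH:2][n:7][nH:1][cH:9]2)c(F)c1F`

Each of the two reactions drawn here, read from left to right, is a 1,3-dipolar cycloaddition of a nitrile imine to an alkyne.

The single change between the two structures is the group on C3: a 3-methoxyphenyl group in the 3-methoxyphenyl member, a pentafluorophenyl group in the pentafluorophenyl member. In the 3-methoxyphenyl member, the benzene ring carries one methoxy group, meta to the ring carbon joined to C3, and hydrogen on the other four free positions. In the pentafluorophenyl member, fluorine occupies all five free positions of the ring. The nitrile imine is the same molecule in both members: C2 carries one hydrogen and a triple bond to N7, N7 bears the formal positive charge, and N1, bonded to N7, carries one hydrogen and the formal negative charge. The partner in each member is a terminal alkyne with the triple bond C3-C9; C9 carries a hydrogen and C3 carries the aryl group. Two bonds form, C2-C3 and N1-C9, and no bond breaks as drawn. C2-N7 and C3-C9 are triple bonds in the reactants and ring bonds in the products. The changed group stands directly on C3, one of the two alkyne atoms that gains a new bond. Each product is a pyrazole, a ring of five atoms in the order C3, C2, N7, N1, C9, with the hydrogen kept on N1 and the aryl group on C3, between C2 and C9.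

No structure is optimised anew for the other kind of energy: geometries and harmonic frequencies are those of B3LYP-D3(BJ)/def2-SVP; both members' barriers are counted from the separated molecules; a gap is called only where it is larger than 1.0 kcal/mol; the level and the medium stay the same throughout: B3LYP-D3(BJ)/def2-SVP, in the gas phase; the zero-point-corrected energy is the electronic energy plus the zero-point energy of the harmonic vibrations.

In electronic energy one finds a barrier of 7.4 kcal/mol for the 3-methoxyphenyl member and of 5.2 kcal/mol for the pentafluorophenyl member; between the two lies a gap of 2.2 kcal/mol, the pentafluorophenyl member being the lower.

In the zero-point-corrected energy, the 3-methoxyphenyl member has a barrier of 8.3 kcal/mol and the pentafluorophenyl member one of 6.3 kcal/mol, a gap of 2.0 kcal/mol with the pentafluorophenyl member as the lower.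

Between electronic energy and the zero-point-corrected energy the two barriers move by +0.9 kcal/mol (the 3-methoxyphenyl member) and +1.1 kcal/mol (the pentafluorophenyl member); the gap, the pentafluorophenyl member's barrier less the 3-methoxyphenyl member's, goes from -2.2 kcal/mol to -2.0 kcal/mol: a move of 0.2 kcal/mol.

Taking the counted pairs of the class together, 107 pairs of 111 reactions, 0.9 kcal/mol is the median size of a barrier's move and 0.1 kcal/mol that of a gap's; eight of ten gaps move by 0.2 kcal/mol or less; of the 50 pairs whose gap is called in electronic energy, the order in the zero-point-corrected energy is the same in 50, the reverse in none and too close to call in none; the class's count takes in this pair too.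

Turning to a further pair of the class, the gap in the zero-point-corrected energy is usually found within 0.2 kcal/mol of the gap in electronic energy; against a gap's 0.1 kcal/mol, a barrier's own median move is 0.9 kcal/mol: twice as much or more; how true the harmonic treatment is lies outside these numbers.

Worked on this pair: a move of 0.2 kcal/mol, within the allowance of 0.2 kcal/mol; and the order stands: the lower barrier is the pentafluorophenyl member's in electronic energy and in the zero-point-corrected energy.

How often such an estimate holds was counted on some computed cases of the class; for further cases it may hold less often.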